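At the reactant end of the path, before any bond has started to change, there is one molecule, `C[C@@H]1C=C(C(F)(F)F)COC1=O`. The step as drawn is `C[C@@H:2]1[CH:5]=[C:6](C(F)(F)F)[CH2:3][O:4][C:1]1=O>>C/[CH:2]=[CH:5]\[C:6](C(F)(F)F)=[CH2:3].O=[C:1]=[O:4]`. As drawn, from left to right, this step is a retro-hetero-Diels-Alder loss of carbon dioxide from a 3,6-dihydro-2-pyranone to a diene.

Six atoms make up the ring of the reactant: C1, C2, C5, C6, C3 and O4, in that order, with O4 joined back onto C1. C1 is the carbonyl carbon of a ring ester. It carries a doubly bonded oxygen outside the ring, and its two ring neighbours are O4 and C2. C2 is a stereocentre: it bears a methyl group and one hydrogen, and it stands between C1 and C5. C5 bears one hydrogen and is doubly bonded to C6. C6 bears the trifluoromethyl group, and its other ring neighbour is C3, a methylene carbon joined to O4.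

The ring opens at two places. C2-C1 breaks, and C3-O4 breaks. These two bonds flank the C1-O4 unit, which leaves with the carbonyl oxygen as carbon dioxide, `O=[C:1]=[O:4]`. In that molecule O4-C1 rises to a double bond, and C1 then has a double bond to each of its two oxygens. The four carbons left behind form a chain in the order C2, C5, C6, C3. Within that chain the drawn double bond gives way to two others: C5-C6 drops to a single bond, while C2-C5 rises to a double bond and C6-C3 rises to a double bond. Every bond that changes order already joins its two atoms in the reactant, and no atom acquires a new bonding partner.

The diene that results is `[CH2:3]=[C:6](/[CH:5]=[CH:2]\C)C(F)(F)F`. The methyl group stays on C2, which now carries a double bond and is a stereocentre no longer; the diene is drawn with the methyl group and C6 cis across C2-C5. The trifluoromethyl group stays on C6, an inner carbon of the diene, and C3 is its terminal methylene end.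

A bond's progress is the share made of its change in Wiberg bond order from end to end of the path; the energies, electronic, in the gas phase, at B3LYP-D3(BJ)/def2-SVP, count from the minimum at the reactant end of the path. This step's barrier is 47.0 kcal/mol and its reaction energy -1.3 kcal/mol. The saddle point in numbers: C2-C1 1.84 Å (bond order 0.54) and C3-O4 2.10 Å (bond order 0.32). On the mean the two breaking bonds have come 54% of their way at the saddle point; the 409 steps of its class computed alike show a median of 53%, eight of ten between 50% and 56%: this step lies inside that span. Halved at the median of their reaction energies, -0.4 kcal/mol, these steps show a median of 53% at the saddle points of the half with the lower reaction energies and of 54% in the other half: within a point of each other: in this class the two halves do not part; this step is of the half with the lower reaction energies. Its class beside two others computed alike, in the order of their median reaction energies; each gives that median and the median of how far the bonds have come at the saddle points: 158 steps of the kind a 1,3-dipolar cycloaddition of an azimine to an alkyne: -51.5 kcal/mol, 30%; 90 steps of the kind a Wolff rearrangement: -23.2 kcal/mol, 40%; this step's own class, 409 steps: -0.4 kcal/mol, 53%. Over the steps of this step's class the bond in C2-C1's place is the further along at the saddle point in 0 of every 100, the one in C3-O4's place in 100; in 0 the two are level or no call can be made; in this step C3-O4 is the further along. On a next step of this step's class allow for 3 points to either side of the class's median: eight of ten or more of its steps lie within that. At the more reliable ωB97M-V/def2-TZVP the median reaction energy for the Wolff rearrangement would be about -33 kcal/mol in place of -23.2 kcal/mol.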